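Two carbonyl groups stand side by side in the reactant of this step, and an alkene carbon bearing a methyl group stands next to one of them: `C[C:2](=O)[C:1](=O)[C:9](C)=[CH2:6]>>C[C:2](=O)[C:9]1(C)[C:1](=O)[CH2:6]1`. What is called its class here: steps of two public data sets, computed anew, whose bonds form, break and change in order between the same elements and in the same pattern as this one's.

What is the reactant, atom by atom? It is an open-chain diketone, `[CH2:6]=[C:9](C)[C:1](=O)[C:2](C)=O`. C2 is a carbonyl carbon bearing a methyl group, and it is bonded to C1. C1 is the other carbonyl carbon, and its remaining neighbour is C9. C9 bears a methyl group and is double-bonded to C6, a methylene end with two hydrogens. No atom carries a formal charge, and the molecule holds no ring.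

How many molecules take part? One goes in and one comes out, with the same atoms on both sides: the step is an isomerisation.

Which bonds change? C1-C2, the bond between the two carbonyl carbons, breaks. C2-C9 forms, and C1-C6 forms, joining the carbonyl carbon C1 to the methylene end. C9-C6 drops to a single bond.

What stays in place? Each methyl group stays on its carbon, C2 and C9, and each oxygen stays on its carbonyl carbon. C6 keeps both hydrogens.

What shape do the reacting atoms take at the saddle point? There C1, C2, C9 and C6 form a ring of four atoms.

What is new in the product? `C[C:2](=O)[C:9]1(C)[CH2:6][C:1]1=O` holds a three-membered ring of C1, C6 and C9, a cyclopropanone: C1 is its carbonyl carbon, C6 its methylene, and C9 now bears the methyl group and the acetyl group.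

The geometries come from B3LYP-D3(BJ)/def2-SVP; the barriers, electronic energies in the gas phase, count from the minimum at the reactant end of the path. Between B3LYP/def2-SVP and B3LYP-D3(BJ)/def2-SVP this step's barrier moves by +0.3 kcal/mol: from 82.3 kcal/mol to 82.6 kcal/mol. That move has a median of -0.5 kcal/mol in its class (256 steps computed alike) and runs from -1.8 kcal/mol to +0.2 kcal/mol in eight of ten: this step lies over the upper end of that span. A small median move, -0.5 kcal/mol: what counts on a next step of this class computed alike is the allowance, 1.3 kcal/mol around the barrier at B3LYP/def2-SVP with the median added: it held in eight of ten or more of these steps. For this step the sum is 81.8 kcal/mol and the barrier at B3LYP-D3(BJ)/def2-SVP 82.6 kcal/mol: 0.8 kcal/mol apart, within the allowance; that allowance is the span's longer side: a step can lie beyond the nearer end of the span and within the allowance; taken as it is, the barrier at B3LYP/def2-SVP misses that at B3LYP-D3(BJ)/def2-SVP by 0.3 kcal/mol; this step is one of the 256 steps counted.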